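I start with the drawing. The acetyl member is `C[C:1](C)=[O+:4][O-:7].CC(=O)C(C)(C)[SH:3]>>CC(=O)C(C)(C)[S:3][C:1](C)(C)[O:4][OH:7]`. C1 carries two methyl groups and a double bond to O4. O4 bears the positive charge, and O7 bears the negative charge. The other molecule, `CC(=O)C(C)(C)[SH:3]`, has S3 on a carbon that also holds two methyl groups and the acetyl group. The cyano member changes that one group: `CC(C)(C#N)[SH:3]` has the cyano group on the same carbon. The rest stays as drawn.

Now the reacting atoms. C1-S3 forms. O7-H3 forms. S3-H3 breaks. C1-O4 drops to a single bond. The acetyl member ends as `CC(=O)C(C)(C)[S:3][C:1](C)(C)[O:4][OH:7]`, and the cyano member ends as `CC(C)(C#N)[S:3][C:1](C)(C)[O:4][OH:7]`. The changed group sits on none of these reacting atoms. It sits on the carbon next to S3.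

That leaves two questions. What does the swap do to the barrier? And which of the three bonds answers to it?

I fix the convention for the energies: the setting, unless another is named: electronic energy, ωB97M-V/def2-TZVP//B3LYP-D3(BJ)/def2-SVP, the gas phase, with a barrier measured from the separated molecules. For the barrier, the calculation has this: from the acetyl member to the cyano member the barrier in electronic energy above the separated molecules at ωB97M-V/def2-TZVP//B3LYP-D3(BJ)/def2-SVP in the gas phase goes down by 3.4 kcal/mol, from -4.3 kcal/mol to -7.7 kcal/mol.

Next I go through the transition states bond by bond, and here the bond orders are of Wiberg's kind, in the IAO basis, at B3LYP-D3(BJ)/def2-SVP. I begin at S3, the atom next to the change. S3-H3 comes up for inspection now. The share of its change in bond order that S3-H3 has made at the transition state of the cyano member, 38%, is larger than that at the transition state of the acetyl member, 28%. Then C1-S3, the other bond at that atom. The share of its change in bond order that C1-S3 has made at the transition state of the acetyl member, 25%, is larger than that at the transition state of the cyano member, 17%. Then O7-H3, the one bond that leaves out S3. The share of its change in bond order that O7-H3 has made at the transition state of the cyano member, 40%, is larger than that at the transition state of the acetyl member, 30%.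

I take the acetyl member on its own. At the transition state of the acetyl member, O7-H3 and S3-H3 are about equally far along, and at the transition state of the acetyl member, S3-H3 and C1-S3 are about equally far along. Over to the cyano member: O7-H3 and S3-H3 are about equally far along at the transition state of the cyano member.

What about the three bonds on average? The mean share of their change in bond order that the three forming and breaking bonds have made at the transition state of the acetyl member, 28%, and that at the transition state of the cyano member, 32%, are about the same. How evenly do they change? The synchronicity at the transition state of the acetyl member, 0.95, is larger than that at the transition state of the cyano member, 0.77. Where on the path does each saddle point stand? The transition state is early in both members. And where does each step end? The reaction energy in electronic energy between the separate, relaxed molecules of the two sides at ωB97M-V/def2-TZVP//B3LYP-D3(BJ)/def2-SVP in the gas phase for the cyano member, -42.1 kcal/mol, is lower than that for the acetyl member, -40.8 kcal/mol.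

Does the share of O7-H3 go along with the barrier in this pair?

In this pair the lower barrier in electronic energy above the separated molecules at ωB97M-V/def2-TZVP//B3LYP-D3(BJ)/def2-SVP in the gas phase goes with the larger share of its change in bond order that O7-H3 has made at the transition state.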